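Start at the reactant end of the path, before any bond has started to change. The reaction is `CO[C@H:5]1[C:4](=O)[CH:6]=[C:8]1c1ccccc1Cl>>CO/[CH:5]=[C:8](\c1ccccc1Cl)[CH:6]=[C:4]=O`. As drawn, from left to right, this step is an electrocyclic ring opening of a cyclobutenone to a vinylketene.

The reactant, `CO[C@H:5]1[C:4](=O)[CH:6]=[C:8]1c1ccccc1Cl`, is a four-membered carbon ring with a ketone in it. Walk round the ring. C4 is the ketone carbon, with its oxygen attached by a double bond and no hydrogen on it. Beside it stands C6, a ring carbon with one hydrogen, and C6 is joined to C8 by the one double bond drawn in the ring. C8 has no hydrogen. It carries the aryl group, a phenyl ring with a chlorine on the carbon beside the point of attachment. The fourth ring atom is C5, bonded to both C8 and C4. It carries one hydrogen and a methoxy group, attached through the oxygen. C5 is the one saturated carbon of the ring, and it is a stereocentre, drawn with one definite configuration.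

The bond that breaks is C4-C5, between the ketone carbon and the carbon with the methoxy group. No new connection between atoms appears, so the ring simply opens to a chain. That chain, in the product `CO/[CH:5]=[C:8](/[CH:6]=[C:4]=O)c1ccccc1Cl`, runs C5, C8, C6, C4 and ends in the oxygen on C4.

Along the chain the double bonds change places. C8-C5 rises to a double bond. C6-C8 drops to a single bond. C4-C6 rises to a double bond, and C4 keeps its oxygen, so this carbon ends up with double bonds on both sides, one to C6 and one to oxygen. That is the ketene end of the product.

The groups stay where they were. The methoxy group remains on C5, which keeps its hydrogen as well, and C5 is now an alkene carbon and no stereocentre. The chlorophenyl group remains on C8, which is the branch point of the chain, with the aryl ring, C5 and C6 around it. C6 keeps its hydrogen and stands between C8 and C4 in the product.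

Counted from the minimum at the reactant end of the path, the energies are electronic, at B3LYP-D3(BJ)/def2-SVP in the gas phase; how far a bond has come is measured by the share made of its change in Wiberg bond order from end to end of the path. 20.5 kcal/mol is the barrier, -2.2 kcal/mol the reaction energy. The saddle point in numbers: C4-C5 2.08 Å (bond order 0.41). At the saddle point the breaking bond has come 56% of its way; its class, 709 steps computed alike, has a median of 59%, with eight of ten from 56% to 63%: this step lies at the lower edge of that span, within a point of its end. These steps split at their median reaction energy, -1.0 kcal/mol: the half with the lower reaction energies has its saddle points at a median of 58%, the other half at 60%: in this class the bonds have come less far at the saddle points of the steps with the lower reaction energies; this step is of the half with the lower reaction energies. Taken class by class, 167 classes computed alike: the classes' saddle points lie at a median of 26% in the third with the most downhill median reaction energies (-107.9 kcal/mol to -35.0 kcal/mol), 39% in the middle third, 51% in the third at the uphill end (-7.8 kcal/mol to +38.4 kcal/mol); this step's class, at -1.0 kcal/mol, belongs to the last third; for related steps textbooks know this direction, the more downhill the earlier the saddle point, as the Hammond postulate. On a next step of this step's class allow for 4 points to either side of the class's median: eight of ten or more of its steps lie within that; less far the lower that next step's reaction energy.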